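Which bonds change in the reaction `N#C[C:5]1=[C:2](C#N)[C@@H:10]2[CH2:8][CH2:9][C@H:1]1[CH:6]=[C:11]2c1ccccc1Cl>>N#C[c:5]1[c:2](C#N)[cH:10][c:11](-c2ccccc2Cl)[cH:6][cH:1]1.[CH2:8]=[CH2:9]`, and how high is the barrier of this step?

The reactant has three two-carbon bridges between the bridgehead carbons C1 and C10, and each bridgehead carries one hydrogen. One bridge is the C2-C5 double bond, with a cyano group on C5 and another on C2. The second bridge is the C6-C11 double bond: C6 carries a hydrogen, and C11 carries a phenyl ring with chlorine on the ring carbon next to the point of attachment. The third bridge is the saturated pair C8 and C9, two methylene groups, with C8 bonded to C10 and C9 bonded to C1.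

The step drawn here, read from left to right, is a retro-Diels-Alder loss of an alkene from a bicyclooctadiene to an arene.

Two bonds break: C10-C8 and C1-C9. These are the two links that tie the methylene bridge to the bridgeheads. C9-C8, a single bond in the reactant, rises to a double bond, and this bridge leaves as ethene, each of its carbons keeping two hydrogens. The other six carbons, C1, C5, C2, C10, C11 and C6, form a six-membered ring in the reactant. In that ring, C10-C2, C10-C11, C5-C1 and C1-C6 are single bonds as drawn, and each gains double-bond character. C2-C5 and C6-C11, the double bonds as drawn, are ring bonds of a benzene ring in the product. No bond to a cyano group or to the chlorophenyl ring is among those that change. The new benzene ring bears cyano groups on the neighbouring carbons C2 and C5, the chlorophenyl ring on C11, para to C5, and hydrogens on C1, C6 and C10.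

In this class one molecule passes through the saddle point; level, geometries and harmonic frequencies: B3LYP-D3(BJ)/def2-SVP, gas phase; both barriers count from the reactant at its lowest located minimum.

Vibrations keep half a quantum each even at absolute zero: the zero-point energy; its change on the way to the saddle point goes into the barrier.

This reaction's barrier: 31.1 kcal/mol in electronic energy, 28.2 kcal/mol with zero-point energy; the correction is -2.9 kcal/mol.

Four in five of 113 counted reactions of the class show a correction from -3.0 kcal/mol to -2.5 kcal/mol, median -2.7 kcal/mol.

What to try on a further reaction of the class: take off 2.7 kcal/mol, allow a margin of 0.3 kcal/mol; at least four cases in five stayed inside that.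

Here: 28.4 kcal/mol with the median correction, 28.2 kcal/mol by the calculation: 0.2 kcal/mol apart, inside the margin.

How often such an estimate holds was counted on some computed cases of the class; for further cases it may hold less often.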